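`C[c:4]1[n:8][n:7](-c2ccc(Cl)cc2)[c:3](=O)[o:5]1>>C[C:4]#[N+:8][N-:7]c1ccc(Cl)cc1.O=[C:3]=[O:5]`

`C[c:4]1[n:8][n:7](-c2c(F)c(F)c(F)c(F)c2F)[c:3](=O)[o:5]1>>C[C:4]#[N+:8][N-:7]c1c(F)c(F)c(F)c(F)c1F.O=[C:3]=[O:5]`

The pair shown is made of two reactions of a single class: from left to right as drawn, a loss of carbon dioxide from a 1,3,4-oxadiazol-2(3H)-one to a nitrile imine each time.

One change separates the two structures: the group on N7 is 4-chlorophenyl in the 4-chlorophenyl member and pentafluorophenyl in the pentafluorophenyl member. Left-hand side, each member: one molecule, a five-membered ring made of C3, O5, C4, N8 and N7, with a methyl group on C4 and an exocyclic carbonyl oxygen on C3. Right-hand side, each member: two molecules, a nitrile imine and carbon dioxide. The nitrile imine is an open chain running from the methyl group through C4, N8 and N7 to the aryl group, with a positive formal charge on N8 and a negative one on N7. Carbon dioxide holds C3, O5 and the carbonyl oxygen.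

Bonds, the same for both members: C4-O5 breaks and N7-C3 breaks, so the ring is gone. C4-N8, drawn double in the ring, rises to a triple bond. C3-O5 rises to a double bond.

Now the group. On the left-hand side the aryl group is bonded directly to N7, one end of the breaking N7-C3 bond. On the right-hand side it stands on N7 again, now the negatively charged end of the nitrile imine. So it sits on an atom whose bonds change, on both sides. The halogen atoms stand on the aryl ring, away from N7: the single chlorine para to the carbon bonded to N7, the five fluorines on all five positions other than that carbon.

Reactants and products keep the structures optimised at B3LYP-D3(BJ)/def2-SVP, at whichever level their energy is computed; a difference of 1.0 kcal/mol or less is too close to call; above that, the lower reaction energy is the more negative or less positive one; both reaction energies are defined alike: the difference between the separate, relaxed molecules of the two sides, with the left-hand side subtracted; the reaction energies compared are electronic ones, for the gas phase.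

The reaction energies at B3LYP-D3(BJ)/def2-SVP are 44.4 kcal/mol (the 4-chlorophenyl member) and 39.4 kcal/mol (the pentafluorophenyl member); the pentafluorophenyl member's reaction energy is the lower of the two, by 5.0 kcal/mol.

The 4-chlorophenyl member's reaction energy at ωB97M-V/def2-TZVP amounts to 48.9 kcal/mol, the pentafluorophenyl member's to 44.4 kcal/mol; the pentafluorophenyl member's reaction energy is the lower of the two, by 4.5 kcal/mol.

The difference, the pentafluorophenyl member's reaction energy less the 4-chlorophenyl member's, is what a formal exchange would cost or give: the pentafluorophenyl member's reaction forwards together with the 4-chlorophenyl member's backwards.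

Putting ωB97M-V/def2-TZVP in place of B3LYP-D3(BJ)/def2-SVP shifts the 4-chlorophenyl member's reaction energy by +4.5 kcal/mol and the pentafluorophenyl member's by +5.0 kcal/mol; the difference was -5.0 kcal/mol and becomes -4.5 kcal/mol: a change of 0.5 kcal/mol.

In this class, where 86 pairs of 41 reactions are counted, signs aside, the median is 4.2 kcal/mol for a reaction energy's shift and 0.2 kcal/mol for a difference's change, and 0.6 kcal/mol bounds the change in eight pairs out of ten; a lower member can be named at B3LYP-D3(BJ)/def2-SVP in 49 pairs: at ωB97M-V/def2-TZVP the same member is lower in 49, the other in none, and the call is too close in none; that count includes this pair.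

Given a further pair from this class, the difference at B3LYP-D3(BJ)/def2-SVP serves as the estimate at ωB97M-V/def2-TZVP, to within 0.6 kcal/mol eight times out of ten; the lower member stays the lower in 49 of 49 pairs that can be ranked; one reaction energy alone shifts by 4.2 kcal/mol in the median, at least double the 0.2 kcal/mol of a difference; the accuracy of either level is not what these counts test.

The rule, applied to this pair, misses by 0.5 kcal/mol, within the 0.6 kcal/mol allowed; the pentafluorophenyl member stays the lower member, at B3LYP-D3(BJ)/def2-SVP and at ωB97M-V/def2-TZVP.

How often such an estimate holds was counted on some computed cases of the class; for further cases it may hold less often.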